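In `N[O:8][C@@H:7]1C[O:4][C@H:6]1O>>N[O:8][C@H:6](O)[C@@H:7]1C[O:4]1`, a hydroxy group and a hydrogen sit on C6, an aminooxy group joined through O8 and a hydrogen sit on C7, and a methylene carbon stands between C7 and O4. Two carbon-oxygen bonds form and two carbon-oxygen bonds break: this pattern the step shares with the other members of its class, steps that start from one molecule, all from two public data sets, all recomputed alike. Of a structure only the changing bonds, and which of them have an atom in common, decide on membership; 9 non-hydrogen atoms is the largest member's size.

What is the reactant? `N[O:8][C@@H:7]1C[O:4][C@H:6]1O` is an oxetane, a saturated four-membered ring of one oxygen and three carbons. O4 is the ring oxygen, bonded to C6 and to the methylene carbon, and C6 is bonded to C7 in the same ring. With O4 and its hydroxy group on one carbon, C6 is a hemiacetal carbon. The amino group stands on O8, outside the ring.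

Which bonds change, and between which atoms? C7-O8 breaks and C6-O8 forms, which carries O8 and its amino group across to C6. C6-O4 breaks and C7-O4 forms, which takes O4 over to C7. At the saddle point the reacting atoms C6, C7, O4 and O8 form a ring of four atoms.

What is new in the product? `N[O:8][C@H:6](O)[C@@H:7]1C[O:4]1` is an oxirane: O4, C7 and the methylene carbon make a three-membered ring, and C6, now outside any ring, bears the hydroxy group, O8 and a hydrogen.

Geometries from B3LYP-D3(BJ)/def2-SVP; on them electronic energies in the gas phase, barriers from the minimum at the reactant end of the path. At B3LYP/def2-SVP this step's barrier is 69.8 kcal/mol, at B3LYP-D3(BJ)/def2-SVP 69.5 kcal/mol: a move by -0.3 kcal/mol. Among the 127 steps of its class computed alike the median move is -0.3 kcal/mol; between -0.6 kcal/mol and 0.0 kcal/mol lie eight of ten: this step lies inside that span. In the median the class hardly moves, by -0.3 kcal/mol: what matters is the allowance; what carries over to a next step computed alike is the barrier at B3LYP/def2-SVP plus the class's median, with an allowance of 0.3 kcal/mol, as an estimate of the barrier at B3LYP-D3(BJ)/def2-SVP: of the steps counted, eight of ten or more bear that out. This step's own barriers, 69.8 kcal/mol at B3LYP/def2-SVP and 69.5 kcal/mol at B3LYP-D3(BJ)/def2-SVP, differ by 0.3 kcal/mol; adding the median gives 69.5 kcal/mol and leaves 0.0 kcal/mol: within the allowance. The 127 steps counted include this step.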